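The question is which way round `CCN=[N+]=[N-]` adds across the ring double bond of `COC1=CCCC1=O`, and how the barriers of the two orientations compare.

Start with the groups on the reacting atoms. In `CO[C:1]1=[CH:2]CCC1=O` the double bond joins C1 and C2 within a ring of five atoms. C1 carries the methoxy group and is bonded directly to the ring carbonyl carbon. C2 carries one hydrogen and is bonded to a ring methylene group. In `CC[N:8]=[N+:3]=[N-:4]` the ethyl group sits on N8, N3 is the central nitrogen with the formal positive charge, and N4 is the bare terminal nitrogen with the formal negative charge.

Two pairings are possible, and each makes two new bonds in the same step. Path 1 is drawn as `CC[N:8]=[N+:3]=[N-:4].CO[C:1]1=[CH:2]CCC1=O>>CC[N:8]1[N:3]=[N:4][C@@H:2]2CCC(=O)[C@:1]12OC`: N8-C1 forms and N4-C2 forms. Its product, `CC[N:8]1[N:3]=[N:4][C@@H:2]2CCC(=O)[C@@:1]21OC`, has the methoxy group, N8 and the carbonyl carbon all on C1, while C2 bears N4 and a hydrogen. Path 2 leads to `CC[N:8]1[N:3]=[N:4][C@:1]2(OC)C(=O)CC[C@H:2]12`: here N8-C2 forms and N4-C1 forms, so the ethyl-bearing nitrogen stands on the carbon with the hydrogen and the bare end of the azide stands on the carbon with the methoxy group. On each path C1-C2 drops to a single bond, N8-N3 drops to a single bond, and the reacting atoms form a ring of five atoms at the transition state. The new ring holds the three nitrogen atoms with C1 and C2, and it shares C1-C2 with the original carbocycle.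

From the structures alone, the substituents on C1 would be the natural place to begin. The forecaster reasoned that the methoxy group would feed electron density through the double bond and give C2 the largest frontier coefficient. It reasoned that partial positive charge would be best carried on C1 beside the oxygen lone pair. The forecaster mistakenly judged that N4 would be the nucleophilic end of the azide and that N8 would accept density; in fact the substituted N8 is the nucleophilic end and N4 the electrophilic one. In the forecaster's view, pairing large coefficient with large coefficient should then put N4 on C2 and N8 on C1. The forecaster argued that the reverse pairing of path 2 would build charge in poorly matched places. The forecaster expected that path 1 would have the lower barrier.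

Unless something else is named, barriers are counted from the separated molecules and given in electronic energy, in the gas phase, at ωB97M-V/def2-TZVP//B3LYP-D3(BJ)/def2-SVP. The blind forecast that path 1 would have the lower barrier does not hold: the barrier in electronic energy above the separated molecules at ωB97M-V/def2-TZVP//B3LYP-D3(BJ)/def2-SVP in the gas phase on path 1, 19.6 kcal/mol, and that on path 2, 19.8 kcal/mol, are about the same. Put as a single gap, the barrier in electronic energy above the separated molecules at ωB97M-V/def2-TZVP//B3LYP-D3(BJ)/def2-SVP in the gas phase of path 2 and that of path 1 lie 0.2 kcal/mol apart, which counts as about the same. On the matter of a ranking, path 1 and path 2 lie too close to name a winner.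

What do the two saddle points look like, then? Bond orders are Wiberg bond orders in the IAO basis, at B3LYP-D3(BJ)/def2-SVP. Taking path 1, N8-C1 at the transition state of path 1, 2.20 Å, is longer than N4-C2, 2.02 Å. At the transition state of path 1, N4-C2 is further along than N8-C1. Turning to path 2, N4-C1 at the transition state of path 2, 2.35 Å, is longer than N8-C2, 1.99 Å.

And where do these structures stand on the way from the separated molecules to the products? The transition state is early in both paths. The two paths are about the same in the mean share of their change in bond order that the two forming bonds have made and the synchronicity, all at the transition state.

Now the two products can be set side by side. The reaction energy in electronic energy between the separate, relaxed molecules of the two sides at ωB97M-V/def2-TZVP//B3LYP-D3(BJ)/def2-SVP in the gas phase on path 1, -27.5 kcal/mol, is lower than that on path 2, -25.4 kcal/mol.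

Finally, for the barriers from the geometry optimisation itself, the barrier in electronic energy above the separated molecules at B3LYP-D3(BJ)/def2-SVP in the gas phase on path 1, 12.5 kcal/mol, and that on path 2, 12.5 kcal/mol, are about the same.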